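`c1ccc([CH:5]=[N+:9]=[N-:3])cc1.COC[C:6]#[CH:8]>>COC[C:6]1=[CH:8][N:3]=[N:9][C@H:5]1c1ccccc1`

`CC(=O)[CH:5]=[N+:9]=[N-:3].COC[C:6]#[CH:8]>>COC[C:6]1=[CH:8][N:3]=[N:9][C@H:5]1C(C)=O`

One class holds both reactions shown: taken from left to right as drawn, either one is a 1,3-dipolar cycloaddition of a diazo compound to an alkyne.

Same in both: the alkyne on the left-hand side, with C8 as its terminal carbon, carrying hydrogen, and C6 carrying the methoxymethyl group. Left-hand side of each member: two separate molecules, that alkyne and a diazo compound, whose chain C5, N9, N3 has a positive formal charge on N9 and a negative one on N3. Right-hand side of each member: one neutral molecule with a five-membered ring of C5, C6, C8, N3 and N9. Two bonds are new on the right, for both members: C5-C6 and N3-C8. No bond is gone outright. C5-N9 drops to a single bond, and C6-C8, a triple bond on the left, stands as a double bond on the right. The formal charges on N9 and N3 are gone. The one group that changes: a phenyl ring in the phenyl member, an acetyl group in the acetyl member. In both members it sits directly on C5, one of the atoms whose bonds change, on each side: on the left on the diazo carbon, on the right on the ring carbon between N9 and C6.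

Lower means more negative or less positive, and a lower member is named only where the two differ by more than 1.0 kcal/mol; neither the kind of energy nor the level changes: each number is an electronic reaction energy at B3LYP-D3(BJ)/def2-SVP; a reaction energy is, for both members, the difference between the separate, relaxed molecules of the two sides, left-hand side subtracted from right-hand side; structures are not part of the comparison: reactants and products are the gas-phase ones in both media.

In the gas phase, -52.2 kcal/mol is computed as the reaction energy of the phenyl member, -49.2 kcal/mol as that of the acetyl member; the phenyl member's reaction energy is the lower of the two, by 3.0 kcal/mol.

In a conductor-like polarizable continuum model of acetonitrile the reaction energy of the phenyl member is -52.5 kcal/mol and that of the acetyl member -47.6 kcal/mol: a difference of 4.9 kcal/mol, and the phenyl member lies lower.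

The difference, the acetyl member's reaction energy less the phenyl member's, is what a formal exchange would cost or give: the acetyl member's reaction forwards together with the phenyl member's backwards.

Putting the conductor-like model of acetonitrile in place of the gas phase shifts the phenyl member's reaction energy by -0.3 kcal/mol and the acetyl member's by +1.6 kcal/mol: the difference goes from +3.0 kcal/mol to +4.9 kcal/mol, a change of 1.9 kcal/mol.

For this class the count runs over 566 pairs, which draw on 491 reactions: a pair's difference changes by a median of 0.6 kcal/mol, against 1.1 kcal/mol for a reaction energy alone, both as sizes; in eight pairs out of ten the change is 1.5 kcal/mol or less; 448 pairs can be ranked in the gas phase, and in the conductor-like model of acetonitrile the ranking is unchanged in 386, reversed in 2 and lost, as too close, in 60; this pair is one of the pairs counted for the class.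

Looking ahead to the next pair of this class, take the difference in the conductor-like model of acetonitrile to be its value in the gas phase: within 1.5 kcal/mol of that value eight times out of ten; the ranking is kept in 386 of 448 ranked pairs; for a single reaction energy the median shift is 1.1 kcal/mol: above a difference's 0.6 kcal/mol, yet under twice that; whether the continuum model is right in itself, these counts do not say.

Held against that rule, this pair's difference changes by 1.9 kcal/mol, outside the rule's 1.5 kcal/mol; the ranking is the same both times: the phenyl member lies lower in the gas phase and in the conductor-like model of acetonitrile.

How often such an estimate holds was counted on some computed cases of the class; for further cases it may hold less often.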